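`C/[CH:2]=[N+:7](/C)[CH2-:6].C[CH3:3]`

Let us draw the ring on the board before anything else: H3, C2, N7, C6 and C3, five reacting atoms that make up the ring at the transition state. Three of them come from the ylide `C/[CH:2]=[N+:7](/C)[CH2-:6]`, where C2 and C6 both sit on N7; as drawn, N7 carries the positive formal charge and C6 the negative one. The other two come from ethane, `C[CH3:3]`, which brings C3 and one of its hydrogens, H3. The product we are heading for is the tertiary amine `C[CH2:2][N:7](C)[CH2:6][CH2:3]C`.

Now we go round the ring and mark what has to happen. C3-H3 breaks. C2-H3 forms, and C6-C3 forms. In the drawing, C2-N7 drops to a single bond, and both formal charges are gone in the product. That is all the structures tell us, and it leaves us with questions. Where on the path does the transition state lie? Do the bonds change in one go or in separate episodes? Which of the two new bonds has come further at the top? And how high is the top?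

Before we read any bond order, a word on bookkeeping: the charges are IAO charges and the bond orders are of Wiberg's kind, in the IAO basis. And on energies: unless something else is named, an energy here is an electronic energy at B3LYP-D3(BJ)/def2-SVP in the gas phase, and a barrier is counted from the complex of the two partners.

We start at the reactant end of the stretch and look at how H3 stands between its two carbons and how distant C6 is from C3: at 2% of the stretch of the path in which the bonds change the electronic energy at B3LYP-D3(BJ)/def2-SVP in the gas phase is 15.7 kcal/mol above the complex of the two partners, with C6-C3 at 2.81 Å (bond order 0.04), C2-H3 at 1.85 Å (0.07), C3-H3 at 1.10 Å (0.89).

From here we walk toward the top, keeping an eye on the same three contacts. As for its position, the transition state comes at 33% of the stretch of the path in which the bonds change. If we ask instead for the progress of the bonds, judged by how far the bond changes have come, the transition state is central. For the two new bonds the comparison is clear: C2-H3 is further along than C6-C3 at the transition state. On the question of episodes, along the path the bonds change in one stage.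

Now the height. For the top of this path the calculation finds a barrier of 39.0 kcal/mol in electronic energy above the complex of the two partners at B3LYP-D3(BJ)/def2-SVP in the gas phase. A single-point energy on the same geometries yields a barrier of 42.0 kcal/mol in electronic energy above the complex of the two partners at ωB97M-V/def2-TZVP//B3LYP-D3(BJ)/def2-SVP in the gas phase.

What remains is the far side of the hill. There we want to know where H3 has ended up, and what distance still separates C6 from C3. We pick a point on the way to the amine and look at the ring once again: at 73% of the stretch of the path in which the bonds change the electronic energy at B3LYP-D3(BJ)/def2-SVP in the gas phase is 17.9 kcal/mol above the complex of the two partners, with C6-C3 at 2.34 Å (bond order 0.74), C2-H3 at 1.11 Å (0.90), C3-H3 at 2.09 Å (0.04).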